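Look first at the reactant, `[C-:8]#[N+:2][CH2:3]CC1OCCO1`. C3 is a methylene carbon that carries N2, and N2 is triple-bonded to C8, the terminal carbon; as drawn, N2 bears the plus charge and C8 the minus charge. On its other side C3 is joined to a second methylene, and that methylene is attached to a ring. The ring has five atoms, two of them oxygens. Now compare the product, `[N:2]#[C:8][CH2:3]CC1OCCO1`. Which bonds have to change? C3-C8 forms and C3-N2 breaks.

The step drawn here, read from left to right, is a rearrangement of an isocyanide to a nitrile.

So how high should the climb be? The forecaster reasoned that the cost of stretching the carbon-nitrogen bond would set the barrier. It expected C3 to carry some positive character, and it reasoned that a simple primary carbon would support this only weakly. The forecaster judged the saturated ring too distant to disturb the barrier. And the energy of the overall change? The forecaster reasoned that swapping a charge-separated end group for a carbon-carbon single bond and a normal nitrile should release energy, and that the ring-bearing chain should have no special effect.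

Before any number, you need the convention: barriers are counted from the reactant at its lowest located minimum; unless something else is named they are given in electronic energy, in the gas phase, at ωB97M-V/def2-TZVP//B3LYP-D3(BJ)/def2-SVP. For this saddle point the calculation gives a 38.2 kcal/mol barrier in electronic energy above the reactant at its lowest located minimum at ωB97M-V/def2-TZVP//B3LYP-D3(BJ)/def2-SVP in the gas phase. The blind forecast of 38.0 kcal/mol for the barrier in electronic energy above the reactant at its lowest located minimum at ωB97M-V/def2-TZVP//B3LYP-D3(BJ)/def2-SVP in the gas phase was 0.2 kcal/mol too low, which counts as a hit. Turning to the two end points, you find a reaction energy in electronic energy between the separate, relaxed molecules of the two sides at ωB97M-V/def2-TZVP//B3LYP-D3(BJ)/def2-SVP in the gas phase that comes to -21.0 kcal/mol. The blind forecast of -23.0 kcal/mol for the reaction energy in electronic energy between the separate, relaxed molecules of the two sides at ωB97M-V/def2-TZVP//B3LYP-D3(BJ)/def2-SVP in the gas phase was 2.0 kcal/mol too low, which counts as a hit.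

What happens to the barrier if you change the kind of energy? Start from the bare electronic energy and go one term at a time. Include the zero-point energy and you reach a 36.3 kcal/mol barrier in electronic energy with zero-point energy above the reactant at its lowest located minimum at ωB97M-V/def2-TZVP//B3LYP-D3(BJ)/def2-SVP in the gas phase. For the enthalpy you get a 36.3 kcal/mol barrier in enthalpy above the reactant at its lowest located minimum at ωB97M-V/def2-TZVP//B3LYP-D3(BJ)/def2-SVP in the gas phase.

The free energy of activation is the gap in Gibbs energy between the transition state and the reactant minimum, the quantity on which a rate constant depends.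

Here the calculation has a 36.3 kcal/mol barrier in free energy (harmonic, 1 atm) above the reactant at its lowest located minimum at ωB97M-V/def2-TZVP//B3LYP-D3(BJ)/def2-SVP in the gas phase. Treating the low modes after Grimme gives a 36.4 kcal/mol barrier in free energy (low modes after Grimme, 1 atm) above the reactant at its lowest located minimum at ωB97M-V/def2-TZVP//B3LYP-D3(BJ)/def2-SVP in the gas phase. And the standard state? The harmonic treatment then yields a 36.3 kcal/mol barrier in free energy (harmonic, 1 M) above the reactant at its lowest located minimum at ωB97M-V/def2-TZVP//B3LYP-D3(BJ)/def2-SVP in the gas phase, and the Grimme treatment yields a 36.4 kcal/mol barrier in free energy (low modes after Grimme, 1 M) above the reactant at its lowest located minimum at ωB97M-V/def2-TZVP//B3LYP-D3(BJ)/def2-SVP in the gas phase. Repeat the first move with the energies of the method that made the geometries, and you see this: going from electronic energy to free energy (harmonic, 1 atm) at B3LYP-D3(BJ)/def2-SVP in the gas phase lowers the barrier, counted from the reactant at its lowest located minimum, by 1.9 kcal/mol.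

Now hold the structures still and change the method instead. What does each one give? Keeping the structures of the saddle point and of the minima on both sides as B3LYP-D3(BJ)/def2-SVP gave them, the barrier in electronic energy above the reactant at its lowest located minimum in the gas phase is 44.2 kcal/mol at B3LYP-D3(BJ)/def2-SVP, 40.9 kcal/mol at B3LYP-D3(BJ)/6-31G(d), 45.3 kcal/mol at ωB97X-D/def2-SVP, 40.9 kcal/mol at ωB97X-D/def2-TZVP and 38.2 kcal/mol at ωB97M-V/def2-TZVP. You can also read these as shifts from the starting point of the geometry. Going from B3LYP-D3(BJ)/def2-SVP to B3LYP-D3(BJ)/6-31G(d)//B3LYP-D3(BJ)/def2-SVP, in electronic energy in the gas phase, lowers the barrier, counted from the reactant at its lowest located minimum, by 3.2 kcal/mol. Next, going from B3LYP-D3(BJ)/def2-SVP to ωB97X-D/def2-SVP//B3LYP-D3(BJ)/def2-SVP, in electronic energy in the gas phase, raises the barrier, counted from the reactant at its lowest located minimum, by 1.1 kcal/mol. Finally, going from B3LYP-D3(BJ)/def2-SVP to ωB97X-D/def2-TZVP//B3LYP-D3(BJ)/def2-SVP, in electronic energy in the gas phase, lowers the barrier, counted from the reactant at its lowest located minimum, by 3.3 kcal/mol.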